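At the reactant end of the path stand two separate molecules, and the whole change can be written in one line: `C[CH:9]=[N+:1]=[N-:4].C[C:3](C)=[CH:7]C1CC1>>C[C@@H:9]1[N:1]=[N:4][C@H:7](C2CC2)[C:3]1(C)C`. As drawn, from left to right, this step is a 1,3-dipolar cycloaddition of a diazo compound to an alkene.

The diazo compound, `C[CH:9]=[N+:1]=[N-:4]`, has its heavy atoms joined in the order C9, N1, N4. C9 bears a methyl group and one hydrogen and is drawn with a double bond to N1. N1 carries the formal positive charge and the terminal N4 carries the formal negative charge. The alkene, `C[C:3](C)=[CH:7]C1CC1`, holds its double bond between C3 and C7. C3 bears two methyl groups, and C7 bears one hydrogen and a cyclopropyl ring, a three-membered ring that stays intact as drawn.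

Reading the drawing, two bonds form: C9 joins C3, and N4 joins C7. C3-C7 drops to a single bond, and C9-N1 drops to a single bond. The drawn product is `C[C@@H:9]1[N:1]=[N:4][C@H:7](C2CC2)[C:3]1(C)C`, where C9, N1, N4, C7 and C3 make up a five-membered ring. Both nitrogens are neutral in that drawing. C3 is a ring carbon with two methyl groups and no hydrogen, and the drawing marks C9 and C7 as stereocentres.

Now to the energies and the bonds. What follows is electronic energy at B3LYP-D3(BJ)/def2-SVP in the gas phase, with each barrier counted from the complex of the two partners, wherever nothing else is named. By bond order is meant the Wiberg bond order in the IAO basis. The new bonds belong to two pairs of atoms, C9 with C3 and N4 with C7. How far apart do these pairs stand at a point on the way, and at what energy? At 27% of the stretch of the path in which the bonds change, the electronic energy at B3LYP-D3(BJ)/def2-SVP in the gas phase is 20.0 kcal/mol above the complex of the two partners, with C9-C3 at 2.40 Å (bond order 0.21), N4-C7 at 2.36 Å (0.19).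

The five reacting atoms C9, N1, N4, C7 and C3 form the ring of the transition state. Where on the path does this transition state lie? 37% of the stretch of the path in which the bonds change lies before the transition state. Judged by how far the bond changes have come at the transition state, 33% on average (under 40% early, over 60% late), the transition state is early; the per cent of the stretch says where it lies on the way, which is another measure. Along the path the bonds change in one stage.

How high does the transition state stand? The calculation finds a 21.3 kcal/mol barrier above the complex of the two partners, in electronic energy at B3LYP-D3(BJ)/def2-SVP in the gas phase. Beside it stands a 23.6 kcal/mol barrier above the complex of the two partners, in electronic energy at ωB97M-V/def2-TZVP//B3LYP-D3(BJ)/def2-SVP in the gas phase.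

Beyond the transition state, what lengths and bond orders do C9-C3 and N4-C7 show? At 49% of the stretch of the path in which the bonds change, the electronic energy at B3LYP-D3(BJ)/def2-SVP in the gas phase is 19.2 kcal/mol above the complex of the two partners, with C9-C3 at 2.14 Å (bond order 0.51), N4-C7 at 2.16 Å (0.45).

The point at 49% of that stretch is not the path's end: its energy stands 44.5 kcal/mol above the minimum at the product end of the path. The step as a whole comes out with a -25.3 kcal/mol reaction energy between the minima at the two ends of the path, in electronic energy at B3LYP-D3(BJ)/def2-SVP in the gas phase. With the geometries unchanged, a better level, ωB97M-V/def2-TZVP, gives this step a reaction energy of -34.2 kcal/mol.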